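`O=[C:2]([O:5][CH2:8][CH3:1])[CH2:7]O`

A: Start with the bonds. C1-H7 forms, while C1-C8 breaks and C7-H7 breaks. The starting ester is `O=[C:2]([O:5][CH2:8][CH3:1])[CH2:7]O`.

B: What leaves, and what stays?

A: The methyl carbon C1 takes H7 from C7 and departs as methane, `[CH4:1]`. What stays is `[O-][C:2]([O+:5]=[CH2:8])=[CH:7]O`, drawn with a positive formal charge on O5 and a negative one on the former carbonyl oxygen.

B: And the drawing around O5 and C2?

A: C8-O5 rises to a double bond, and C2-C7 rises to a double bond as well, while the bond from C2 to the carbonyl oxygen drops to a single bond.

B: How are the reacting atoms arranged at the saddle point?

A: They form a ring of six atoms there: C1, H7, C7, C2, O5 and C8.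

B: Then the open questions. How high is the climb, and how does the number move when the level changes?

A: The convention comes before any number: the level is B3LYP-D3(BJ)/def2-SVP in the gas phase and the energies are given in electronic energy, unless something else is named; a barrier is counted from the minimum at the reactant end of the path. For the geometry's own level the calculation gives a barrier of 104.3 kcal/mol in electronic energy above the minimum at the reactant end of the path at B3LYP-D3(BJ)/def2-SVP in the gas phase.

B: And the energy of the products against the ester?

A: The calculation gives a reaction energy of 64.8 kcal/mol in electronic energy between the minima at the two ends of the path at B3LYP-D3(BJ)/def2-SVP in the gas phase.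

B: Keep the functional and the basis set, and take away the correction term. What then?

A: The single points give a barrier of 106.2 kcal/mol in electronic energy above the minimum at the reactant end of the path at B3LYP/def2-SVP//B3LYP-D3(BJ)/def2-SVP in the gas phase. Against the starting value, going from B3LYP-D3(BJ)/def2-SVP to B3LYP/def2-SVP//B3LYP-D3(BJ)/def2-SVP, in electronic energy in the gas phase, raises the barrier, counted from the minimum at the reactant end of the path, by 1.9 kcal/mol.

B: Next, another functional with the other basis set.

A: There the calculation gives a barrier of 111.1 kcal/mol in electronic energy above the minimum at the reactant end of the path at M06-2X/def2-TZVP//B3LYP-D3(BJ)/def2-SVP in the gas phase, along with a reaction energy of 74.2 kcal/mol in electronic energy between the minima at the two ends of the path at M06-2X/def2-TZVP//B3LYP-D3(BJ)/def2-SVP in the gas phase. As for the shift, going from B3LYP-D3(BJ)/def2-SVP to M06-2X/def2-TZVP//B3LYP-D3(BJ)/def2-SVP, in electronic energy in the gas phase, raises the barrier, counted from the minimum at the reactant end of the path, by 6.8 kcal/mol.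

B: And the remaining functional, same basis set?

A: The calculation gives a barrier of 111.5 kcal/mol in electronic energy above the minimum at the reactant end of the path at ωB97M-V/def2-TZVP//B3LYP-D3(BJ)/def2-SVP in the gas phase, and with it a reaction energy of 76.5 kcal/mol in electronic energy between the minima at the two ends of the path at ωB97M-V/def2-TZVP//B3LYP-D3(BJ)/def2-SVP in the gas phase.

B: Its shift against the geometry's own level?

A: For this one, going from B3LYP-D3(BJ)/def2-SVP to ωB97M-V/def2-TZVP//B3LYP-D3(BJ)/def2-SVP, in electronic energy in the gas phase, raises the barrier, counted from the minimum at the reactant end of the path, by 7.2 kcal/mol.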